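Note to self, groups at the reacting atoms in `C[CH:5]=[O:7].C[C:3](N)=[CH2:2]>>C[C@@H:5]1[O:7][CH2:2][C@:3]1(C)N`: C5 bears a methyl group and one hydrogen, C3 bears a methyl group and an amino group, C2 is a methylene end with two hydrogens, and O7 bears nothing beyond its link to C5. The class of this step gathers steps that start from two molecules, drawn from a public data set and recomputed at one level, in each of which, as here, a carbon-carbon bond forms, a carbon-oxygen bond forms, a carbon-carbon double bond becomes a single bond and a carbon-oxygen double bond becomes a single bond. The sorting looks at the changing bonds and at which of them share an atom, at nothing beyond in the molecules; the members hold up to 10 non-hydrogen atoms.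

The molecule with C5 and O7 is acetaldehyde, `C[CH:5]=[O:7]`: C5 is the carbonyl carbon and O7 the carbonyl oxygen. The other molecule, `[CH2:2]=[C:3](C)N`, is a primary enamine: C3 and C2 are its alkene carbons, and its amino nitrogen has two hydrogens of its own. Two new bonds join the molecules. C3-C5 forms between the alkene carbon with the amino group and the carbonyl carbon. C2-O7 forms between the methylene end and the carbonyl oxygen. C3-C2 drops to a single bond, and C5-O7 drops to a single bond. The product, `C[C@@H:5]1[O:7][CH2:2][C@:3]1(C)N`, is an oxetane: its new ring holds one oxygen and three carbons, C3 is now a ring carbon with no hydrogen, carrying the methyl and amino groups, and C3 and C5 are stereocentres as drawn.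

The two barriers told here count from the separated molecules; in this class two molecules meet at the saddle point; all at B3LYP-D3(BJ)/def2-SVP, geometries and harmonic frequencies too, as ideal gases at 298.15 K and 1 atm each. The Gibbs free energy of activation is the electronic barrier plus the changes in zero-point energy and thermal enthalpy, plus the entropy term, which is minus the temperature times the change in entropy. In electronic energy the barrier is 65.9 kcal/mol, in free energy 78.9 kcal/mol: this step's correction comes to +13.0 kcal/mol. Two molecules become one unit at the saddle point, so free motion turns into vibration: the entropy term alone comes to +12.9 kcal/mol. +13.7 kcal/mol is the median correction over 181 of the class's steps, and +12.1 kcal/mol to +15.3 kcal/mol holds four in five of them; the step told here lies inside that range. With only the electronic barrier of a further step in hand: add 13.7 kcal/mol, keep 1.6 kcal/mol as margin; at least four of five counted steps lay inside. The rule's answer for this step is 79.6 kcal/mol, the calculated barrier 78.9 kcal/mol; they part by 0.7 kcal/mol: inside the margin.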